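A: Start with `C[NH:8][CH2:7][NH:4][N:3]=O`. C7 is a methylene carbon between two nitrogens. N8 bears a methyl group and a hydrogen. N4 bears a hydrogen and the nitroso nitrogen N3, which is doubly bonded to oxygen.

B: And the products?

A: `[NH:4]=[CH2:7]` and `C[NH:8][N:3]=O`. The nitroso group ends on N8, so N8-N3 forms. N4-N3 breaks, and C7-N8 breaks as well. C7-N4 rises to a double bond. The reacting atoms N8, C7, N4 and N3 form a ring of four atoms at the transition state.

B: What would one make of that from the structures alone?

A: A forecaster reasoned that the lone pair of N8 attacks N3 and that the electrons then move round the four centres. It expected a costly step. It thought that the nucleophilic methylamino nitrogen and the push from the lone pair of N4 would ease the cost.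

B: And the sequence?

A: The forecaster reasoned that N8 could reach N3 with the skeleton still intact, so it expected N8-N3 to change before C7-N8. It thought that N4 would only then acquire the electron density that expels C7-N8. The nitroso transfer was expected as one stage and the cleavage with imine formation as a second. The transition state should lie midway, with the nitroso group shared between the two nitrogens.

B: Then walk along the path. State the conventions before any number.

A: For the energies, what follows is electronic energy at B3LYP-D3(BJ)/def2-SVP in the gas phase wherever nothing else is named, with each barrier counted from the minimum at the reactant end of the path. For the bonds, bond orders are Wiberg bond orders in the IAO basis.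

B: Take a point in the middle of the stretch. Where does the nitroso nitrogen stand between its two partners, and what does the bond from C7 to N8 look like?

A: In the calculation, at 51% of the stretch of the path in which the bonds change the electronic energy at B3LYP-D3(BJ)/def2-SVP in the gas phase is 55.0 kcal/mol above the minimum at the reactant end of the path, with N8-N3 at 1.92 Å (bond order 0.46), C7-N8 at 1.60 Å (0.84), N4-N3 at 2.04 Å (0.54).

B: Where is the top of the climb?

A: Further on: the transition state lies at 66% of the stretch of the path in which the bonds change. On its position, the blind forecast that the transition state would be central does not hold: judged by how far the bond changes have come, the transition state is late.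

B: How high is it there?

A: The computed path has a barrier of 65.1 kcal/mol in electronic energy above the minimum at the reactant end of the path at B3LYP-D3(BJ)/def2-SVP in the gas phase. A single-point energy on the same geometries yields a barrier of 70.1 kcal/mol in electronic energy above the minimum at the reactant end of the path at ωB97M-V/def2-TZVP//B3LYP-D3(BJ)/def2-SVP in the gas phase.

B: So the height was another matter.

A: The blind forecast of 38.0 kcal/mol for the barrier in electronic energy above the minimum at the reactant end of the path at B3LYP-D3(BJ)/def2-SVP in the gas phase came out 27.1 kcal/mol too low.

B: At the saddle point, how do the two bonds at N3 compare?

A: There, at the transition state, N8-N3 is less advanced than N4-N3.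

B: Does the path show separate episodes?

A: As to its shape, the blind forecast that the path would run in two stages does not hold: along the path the bonds change in one stage.

B: And the new bond against the carbon-nitrogen cleavage?

A: Concerning that pair, the forecast that N8-N3 would change before C7-N8 along the path has the numbers leaning in its favour: in the middle of the stretch they put N8-N3 ahead, though not by enough on every measure for a firm call.

B: Finish at the product end. Look at the distances from C7 to N8 and from N4 to N3, and at the new bond of the nitrosamine.

A: Close to the end of the stretch, at 98% of the stretch of the path in which the bonds change the electronic energy at B3LYP-D3(BJ)/def2-SVP in the gas phase is 38.1 kcal/mol above the minimum at the reactant end of the path, with N8-N3 at 1.40 Å (bond order 1.15), C7-N8 at 2.46 Å (0.03), N4-N3 at 2.44 Å (0.02).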